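`CC(=O)[CH:8]=[N+:9]=[N-:5].CC(=O)N[C:4](C)=[CH2:7]`

Two bonds have to be made: C8-C4 forms and N5-C7 forms, and in the same step C8-N9 drops to a single bond and C4-C7 drops to a single bond. The molecule that brings C8 is diazoacetone, `CC(=O)[CH:8]=[N+:9]=[N-:5]`. Its chain of three reacting atoms runs C8, N9, N5. C8 carries one hydrogen and an acetyl group, N9 carries the formal positive charge, and N5, at the end of the chain, carries the formal negative charge. The other molecule, `CC(=O)N[C:4](C)=[CH2:7]`, is an acetamide whose nitrogen is attached to a carbon-carbon double bond. C4 is the substituted carbon of that double bond: it bears a methyl group and the amide nitrogen, which in turn carries a hydrogen and an acetyl group. C7 is the other end, a methylene with two hydrogens. So the two molecules join end to end, C8 to C4 and N5 to C7.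

The product is `CC(=O)N[C@@:4]1(C)[C@@H:8](C(C)=O)[N:9]=[N:5][CH2:7]1`, a five-membered ring of three carbons and two nitrogens. Going round it, the atoms run C4, C8, N9, N5, C7 and back to C4. N9 and N5 are drawn with a double bond between them, and neither carries a formal charge in the product. C8 is now a ring carbon that keeps its hydrogen and its acetyl group and is bonded to N9 and C4. C4 keeps its methyl group and its amide nitrogen, so both of these end up on one ring carbon, next to C8. C7 is still a methylene, now between N5 and C4. The ketone side chain and the amide side chain thus stand on neighbouring ring carbons. C4 and C8 are both stereocentres in the product, and the structure is drawn with one definite arrangement at each.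

As drawn, this reaction is a 1,3-dipolar cycloaddition of a diazo compound to an alkene; a card of that class is counted over 55 such reactions that we have computed ourselves, each with a path that joins its two ends; all of them are computed here along the path that bonds the substituted carbon of the alkene to the carbon end of the dipole, pair a diazo compound with a 1,1-disubstituted alkene, and vary in the group on the diazo carbon and in the second group on the carbon that bears a methyl group. The level is ωB97M-V/def2-TZVP//B3LYP-D3(BJ)/def2-SVP in the gas phase, the energies are electronic, and a barrier counts from the separated molecules. From 13.5 kcal/mol to 24.3 kcal/mol run the middle eight tenths of the card's barriers; the median of all is 18.8 kcal/mol. With each member left out in turn, the median of the others misses its barrier by 3.3 kcal/mol on the mean and comes within two kcal/mol for 47% of them. This reaction's own estimate, made without it, is 18.7 kcal/mol. The calculation gives a barrier of 19.9 kcal/mol. Against the card's middle eight tenths this barrier lies inside the span. The estimate came out 1.2 kcal/mol too low, a miss smaller than the card's mean error of 3.3 kcal/mol. At the saddle point, for C8-C4 the card's middle eight tenths run from 2.23 Å to 2.31 Å, the card's estimate is 2.27 Å, the calculated length 2.31 Å; for N5-C7 the card's middle eight tenths run from 2.04 Å to 2.27 Å, the card's estimate is 2.13 Å, the calculated length 2.06 Å. As judged by how far its bonds have changed, the saddle point is early.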